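`C1[CH:2]=[CH:4][CH:3]=[CH:6]1.C1CC[C:9](=[S:5])C1`

How much does the barrier of this step differ from one level of theory to another?

Let us begin with the two molecules and what sits on their reacting atoms. In the diene, C2 and C6 are the two ends of the diene unit. Each carries one hydrogen, and each is joined to the same ring methylene group. C4 and C3 are the inner carbons, with C4 next to C2 and C3 next to C6. In the other partner, C9 stands in a five-membered ring between two methylene groups and carries S5 through a double bond.

Drawn out, the step is `C1[CH:2]=[CH:4][CH:3]=[CH:6]1.C1CC[C:9](=[S:5])C1>>C1CC[C:9]2(C1)[C@@H:2]1C[C@@H:6]([CH:3]=[CH:4]1)[S:5]2`.

The step drawn here, read from left to right, is a hetero-Diels-Alder reaction of a diene with a thiocarbonyl compound.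

Reading the two sides, C2-C9 forms and C6-S5 forms. C9-S5 drops to a single bond, as do C2-C4 and C3-C6, and C4-C3 rises to a double bond. The methylene group that joined C2 and C6 in the diene still joins them in the product.

The saddle point and the minima on both sides were optimised at B3LYP-D3(BJ)/def2-SVP, and every other level here is a single point on those geometries. So two questions are open. What does going from the geometry's own level to each other level do to the barrier? And how high is the barrier at each of them?

One convention comes ahead of the energies: unless the sentence names something else, read every energy as electronic energy at B3LYP-D3(BJ)/def2-SVP in the gas phase and every barrier as measured from the separated molecules.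

Start with the dispersion term. At B3LYP-D3(BJ)/def2-SVP, in electronic energy, the D3(BJ) dispersion term lowers the barrier, counted from the separated molecules, by 11.6 kcal/mol.

Next, going from B3LYP-D3(BJ)/def2-SVP to M06-2X/def2-TZVP//B3LYP-D3(BJ)/def2-SVP, in electronic energy in the gas phase, raises the barrier, counted from the separated molecules, by 5.1 kcal/mol.

Then, going from B3LYP-D3(BJ)/def2-SVP to ωB97X-D/def2-SVP//B3LYP-D3(BJ)/def2-SVP, in electronic energy in the gas phase, raises the barrier, counted from the separated molecules, by 5.0 kcal/mol.

Now for the heights themselves, beginning at the geometry's own level and then taking the others in the same order: with the saddle point and the minima on both sides kept as optimised at B3LYP-D3(BJ)/def2-SVP, the barrier in electronic energy above the separated molecules in the gas phase comes to 6.0 kcal/mol at B3LYP-D3(BJ)/def2-SVP, 17.6 kcal/mol at B3LYP/def2-SVP, 11.1 kcal/mol at M06-2X/def2-TZVP and 11.0 kcal/mol at ωB97X-D/def2-SVP.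

What about the two ends of the path, the separated reactants and the separated product? Take the levels in the same order again. The calculation starts from a -25.1 kcal/mol reaction energy between the separate, relaxed molecules of the two sides, in electronic energy at B3LYP-D3(BJ)/def2-SVP in the gas phase.

Beside it stands a -14.1 kcal/mol reaction energy between the separate, relaxed molecules of the two sides, in electronic energy at B3LYP/def2-SVP//B3LYP-D3(BJ)/def2-SVP in the gas phase.

Then comes a -24.9 kcal/mol reaction energy between the separate, relaxed molecules of the two sides, in electronic energy at M06-2X/def2-TZVP//B3LYP-D3(BJ)/def2-SVP in the gas phase.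

The fourth entry is a -28.6 kcal/mol reaction energy between the separate, relaxed molecules of the two sides, in electronic energy at ωB97X-D/def2-SVP//B3LYP-D3(BJ)/def2-SVP in the gas phase.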